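`Clc1ccccc1[N:5]=[N+:8]=[N-:9].C[C:7](C)=[CH2:3]>>C[C:7]1(C)[N:5](c2ccccc2Cl)[N:8]=[N:9][CH2:3]1`

`C[N:5]=[N+:8]=[N-:9].C[C:7](C)=[CH2:3]>>C[N:5]1[N:8]=[N:9][CH2:3][C:7]1(C)C`

Taken from left to right as drawn, the one reaction is a 1,3-dipolar cycloaddition of an azide to an alkene and so is the other.

One change between the two drawings: the group on N5 is a 2-chlorophenyl group in the 2-chlorophenyl member and a methyl group in the methyl member. Left-hand side, in both reactions: two separate molecules, an azide with the chain N5, N8, N9 and an alkene whose double bond joins C7, which carries two methyl groups, to the methylene end C3. Right-hand side, in both reactions: one molecule, with a five-membered ring running N5, N8, N9, C3, C7 and back to N5. New on the right are the single bonds N5-C7 and N9-C3. C7-C3 drops to a single bond, N5-N8 drops to a single bond, and the formal charges on N8 and N9 are gone. The changed group sits directly on N5, an atom whose bonds change, on each side: N5 is the end atom of the azide on the left and a ring atom bonded to N8 and C7 on the right. The chlorine of the 2-chlorophenyl member stands on the aryl ring carbon next to the one bonded to N5.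

Neither kind of energy has structures of its own: structures and harmonic frequencies are those of B3LYP-D3(BJ)/def2-SVP; the reaction energies compared come from the single level B3LYP-D3(BJ)/def2-SVP, for the gas phase; reaction energies are ranked with their signs, the more negative being the lower, and not ranked at 1.0 kcal/mol or less apart; a reaction energy is, for both members, the difference between the separate, relaxed molecules of the two sides, left-hand side subtracted from right-hand side; each free energy is that of ideal gases at 1 atm and 298.15 K; two molecules end as one in both reactions: translation and rotation are given up for vibration, a loss of entropy that the free energy counts and the electronic energy does not.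

For the reaction energy in electronic energy the calculation returns -25.8 kcal/mol for the 2-chlorophenyl member and -27.8 kcal/mol for the methyl member; the two differ by 2.0 kcal/mol, with the methyl member the lower.

Taken in free energy, the reaction energy is -7.7 kcal/mol in the 2-chlorophenyl member's case and -10.2 kcal/mol in the methyl member's; the methyl member's reaction energy is the lower of the two, by 2.5 kcal/mol.

The difference, the methyl member's reaction energy less the 2-chlorophenyl member's, is itself a reaction energy: that of a formal exchange, the methyl member's reaction run forwards and the 2-chlorophenyl member's run backwards.

The shifts from electronic energy to free energy are +18.1 kcal/mol (the 2-chlorophenyl member) and +17.6 kcal/mol (the methyl member); the difference between the two changes by 0.5 kcal/mol, from -2.0 kcal/mol to -2.5 kcal/mol.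

For this class the count runs over 490 pairs, which draw on 505 reactions: a reaction energy shifts by 17.6 kcal/mol in the median, a difference by 0.4 kcal/mol (sizes only); eight in ten differences change by 0.7 kcal/mol at most; a lower member is named in electronic energy in 350 pairs; in free energy that member stays lower in 320, gives way in 1, and the call is too close in 29; that count includes this pair.

Looking ahead to the next pair of this class, take the difference as it stands in electronic energy and use that value in free energy: eight pairs out of ten stay within 0.7 kcal/mol; of the 350 ranked pairs the ranking survives in 320; the 0.4 kcal/mol of a difference compares with 17.6 kcal/mol for a reaction energy on its own: at least double; agreement between the two settings is counted; the accuracy of the harmonic treatment is a separate matter.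

Carried over unchanged, this pair's difference would be off by 0.5 kcal/mol, within the 0.7 kcal/mol allowed; the ranking is the same both times: the methyl member lies lower in electronic energy and in free energy.

How often such an estimate holds was counted on some computed cases of the class; for further cases it may hold less often.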